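Looking at `CC(C)(C)[S-:1].C1CC[CH:3]([Br:2])C1>>CC(C)(C)[S:1][CH:3]1CCCC1.[Br-:2]`, how high is the barrier, and what does the transition state look like?

The forecaster thought at once of the sulfur anion as a large and soft attacker that should be excellent toward saturated carbon. Let us now read the drawing itself. Partner A is `CC(C)(C)[S-:1]`, which bears S1, and partner B is `[Br:2][CH:3]1CCCC1`, which bears Br2 and C3. S1 carries the negative charge and sits on a carbon that bears three methyl groups. The bromine compound is a five-membered carbon ring with one bromine on it. C3 is the ring carbon that carries Br2. The S1-C3 bond forms and the C3-Br2 bond breaks. The step drawn here, read from left to right, is a bimolecular nucleophilic substitution of an alkyl halide by an anion.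

Now back to the reasoning from these structures. The forecaster reasoned that so good a nucleophile should keep the intrinsic barrier down. The forecaster judged that the three methyl groups should have a small effect because they sit one atom away from the attacking centre and sulfur bonds are long. The forecaster thought the flexible ring would accommodate the flattening at C3 reasonably well. Bromide was expected to be a good leaving group. The forecaster assumed that the bimolecular entropy penalty would raise the barrier somewhat. The forecaster concluded that the barrier should lie in the range typical of such sulfur anions with ring bromides.

For the geometry, the forecaster reasoned that both changing bonds should be elongated by a comparable fraction. It expected S1-C3 and C3-Br2 to reach the same length at the transition state. The forecaster concluded that the transition state would be central.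

Now we can turn to the calculation. The level is ωB97M-V/def2-TZVP//B3LYP-D3(BJ)/ma-def2-SVP (with p functions on hydrogen) in a conductor-like polarizable continuum model of acetonitrile and the energies are given in free energy (low modes after Grimme, 1 atm), unless something else is named; a barrier is counted from the separated molecules; the geometries were optimised in that medium too. The path runs in one stage. For the height of the climb, the calculation gives a barrier in free energy (low modes after Grimme, 1 atm) above the separated molecules at ωB97M-V/def2-TZVP//B3LYP-D3(BJ)/ma-def2-SVP (with p functions on hydrogen) in a conductor-like polarizable continuum model of acetonitrile that comes to 22.6 kcal/mol. The blind forecast of 17.0 kcal/mol for the barrier in free energy (low modes after Grimme, 1 atm) above the separated molecules at ωB97M-V/def2-TZVP//B3LYP-D3(BJ)/ma-def2-SVP (with p functions on hydrogen) in a conductor-like polarizable continuum model of acetonitrile was 5.6 kcal/mol too low. For the step as a whole, the computed result is a reaction energy in free energy (low modes after Grimme, 1 atm) between the separate, relaxed molecules of the two sides at ωB97M-V/def2-TZVP//B3LYP-D3(BJ)/ma-def2-SVP (with p functions on hydrogen) in a conductor-like polarizable continuum model of acetonitrile that comes to -32.4 kcal/mol.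

Next, look at the frontier orbitals of the two molecules. One pairing has the HOMO of partner A at -4.9 eV at B3LYP-D3(BJ)/ma-def2-SVP (with p functions on hydrogen) and the LUMO of partner B at -0.6 eV at B3LYP-D3(BJ)/ma-def2-SVP (with p functions on hydrogen). The other pairing has the HOMO of partner B at -7.7 eV at B3LYP-D3(BJ)/ma-def2-SVP (with p functions on hydrogen) and the LUMO of partner A at 0.1 eV at B3LYP-D3(BJ)/ma-def2-SVP (with p functions on hydrogen). The gap from the HOMO of partner B to the LUMO of partner A at B3LYP-D3(BJ)/ma-def2-SVP (with p functions on hydrogen), 7.8 eV, is larger than the gap from the HOMO of partner A to the LUMO of partner B at B3LYP-D3(BJ)/ma-def2-SVP (with p functions on hydrogen), 4.3 eV.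

Now for the distances, taking the sulfur side to begin with. The calculation places an S1-C3 distance of 1.83 Å at the product end of the path. The optimised structure has an S1-C3 distance of 2.95 Å at the transition state. The forecast of 2.45 Å for S1-C3 was 0.50 Å too short.

On the bromine side the path opens with a C3-Br2 distance of 2.03 Å at the reactant end of the path, and next comes a C3-Br2 distance of 2.52 Å at the transition state. The forecast of 2.45 Å for C3-Br2 was 0.07 Å too short, which counts as a hit.

Distances are one measure of a bond, and bond orders are another. By bond order is meant the Wiberg bond order in the IAO basis, by charge the IAO charge, at B3LYP-D3(BJ)/ma-def2-SVP (with p functions on hydrogen). The transition state has S1-C3 with a bond order of 0.25 at the transition state and C3-Br2 with a bond order of 0.46. S1-C3 has covered 23% of the way to its product bond order, and C3-Br2 has covered 49% of the way to its product bond order. On average the two forming and breaking bonds stand at 36% of their change in bond order, with a synchronicity of 0.65 at the transition state. The blind forecast that the transition state would be central does not hold: this is an early transition state.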